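`C1CO[B:8]([CH3:9])O1.Fc1cc(F)cc([C:5](=[O:1])[OH:6])c1`

Look at what sits on the atoms that will react. B8 lies in a five-membered ring with two oxygens and two carbons, and it carries the methyl carbon C9. In the second molecule, C5 is the carbon of a carboxylic acid. It bears the carbonyl oxygen O1 and the hydroxyl oxygen O6, with H6 on O6, and it stands on a benzene ring with two fluorines. With these labels, you can write the step as `C1CO[B:8]([CH3:9])O1.Fc1cc(F)cc([C:5](=[O:1])[OH:6])c1>>[CH4:9].Fc1cc(F)cc([C:5]([O:1][B:8]2OCCO2)=[O:6])c1`.

The step drawn here, read from left to right, is a protonolysis of a carbon-boron bond by a carboxylic acid through a six-membered ring.

You can read the changes off the drawing: B8-O1 and C9-H6 form, while B8-C9 and H6-O6 break. What should you expect from the structures alone? The forecaster reasoned that a methyl carbon on boron would be a poor acceptor for H6 until B8-C9 was substantially broken. The forecaster expected a good deal of carbanion character at the transition state. The forecaster thought that the ring oxygens on B8 would weaken boron as a Lewis acid. The forecaster concluded that both features should push the barrier up. The forecaster thought that O6 would release H6 readily once O1 began to bind B8, and that C9-H6 would form only once B8-C9 was largely broken. The forecaster expected H6-O6 to change earlier along the path than C9-H6. The transition state should be late, the forecaster judged, since B8-C9 would have to be mostly broken there. The forecaster pictured all four bond changes across a single saddle with no intermediate, so the path should run in one stage.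

Before you walk the path, take note of the setting, unless another is named: electronic energy, B3LYP-D3(BJ)/def2-SVP, the gas phase, with a barrier measured from the complex of the two partners. By bond order is meant the Wiberg bond order in the IAO basis.

Start with B8-O1, the link between boron and the carbonyl oxygen. 25% of the way along the stretch of the path in which the bonds change, the electronic energy at B3LYP-D3(BJ)/def2-SVP in the gas phase lies 20.5 kcal/mol above the complex of the two partners; B8-O1 measures 1.82 Å (bond order 0.41), C9-H6 measures 2.03 Å (0.03), B8-C9 measures 1.61 Å (0.93), H6-O6 measures 0.98 Å (0.77).

Where does the transition state lie? The transition state lies at 64% of the stretch of the path in which the bonds change. The blind forecast that the transition state would be late does not hold: judged by how far the bond changes have come at the transition state, 50% on average (under 40% early, over 60% late), the transition state is central; the per cent of the stretch says where it lies on the way, which is another measure.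

How do the bonds at boron stand at that saddle? At the transition state, B8-C9 is less advanced than B8-O1, and at the transition state, B8-C9 and C9-H6 are about equally far along. The forecaster's guess that C9-H6 would form only once B8-C9 was largely broken does not hold.

How high is the saddle? The calculation gives a barrier of 36.6 kcal/mol in electronic energy above the complex of the two partners at ωB97M-V/def2-TZVP//B3LYP-D3(BJ)/def2-SVP in the gas phase. Beside it stands a barrier of 36.6 kcal/mol in electronic energy above the complex of the two partners at B3LYP-D3(BJ)/def2-SVP in the gas phase. The blind forecast of 34.0 kcal/mol for the barrier in electronic energy above the complex of the two partners at B3LYP-D3(BJ)/def2-SVP in the gas phase turned out 2.6 kcal/mol too low.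

Do H6-O6 and C9-H6 change one after the other? The blind forecast that H6-O6 would change before C9-H6 along the path does not hold: along the path H6-O6 and C9-H6 change together. H6-O6 reaches half of its change at 65% of the stretch of the path in which the bonds change, and C9-H6 reaches half of its change at 67% of that stretch.

How many stages does the path have? The blind forecast that the path would run in one stage holds: along the path the bonds change in one stage.

Now look again at C9-H6 and H6-O6. 98% of the way along the stretch of the path in which the bonds change, the electronic energy at B3LYP-D3(BJ)/def2-SVP in the gas phase lies 8.7 kcal/mol above the complex of the two partners; B8-O1 measures 1.40 Å (bond order 0.97), C9-H6 measures 1.09 Å (0.87), B8-C9 measures 2.40 Å (0.08), H6-O6 measures 1.93 Å (0.03).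

From the point at 98% of that stretch the energy has 19.5 kcal/mol yet to fall to the minimum at the product end of the path. For the whole step, the calculation puts a -10.8 kcal/mol reaction energy in electronic energy between the minima at the two ends of the path at B3LYP-D3(BJ)/def2-SVP in the gas phase.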